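Take a look at the drawn reaction before anything else: `C(/c1ccc(OC)cc1)=C\c1c(/[CH:5]=[CH:7]/C(=O)c2ccccc2)c(cc(c1)OC)OC.o1[cH:8][cH:6][cH:9][cH:3]1>>c1c(/C=C/c2ccc(OC)cc2)c(c(OC)cc1OC)[C@H:5]1[C@H:7](C(=O)c2ccccc2)[C@H:8]2O[C@@H:3]1[CH:9]=[CH:6]2`. On the left you have two molecules, the substrate and the furan. What do you read off them? In the substrate, C5 and C7 are the two carbons of an alkene. C5 sits on a benzene ring that also bears two methoxy groups and a styryl arm, and C7 bears a benzoyl group. The furan is a five-membered ring with one oxygen. C3 and C8 are the carbons bonded to that oxygen, and C9 and C6 are the other two. And on the right? Two bonds form, C5-C3 and C7-C8. C5-C7 becomes single, C3-C9 and C6-C8 drop to single bonds, and C9-C6 becomes double. The oxygen bridges C3 and C8 in the product. This is a Diels-Alder reaction.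

What would somebody make of these structures with no calculation at hand? The forecaster saw the structures, the changing bonds, the method and what was asked, and no number. The forecaster judged the furan a poor diene because the reaction would cost the stabilization of its ring. The forecaster thought the alkene only moderately activated, with its one benzoyl acceptor. The forecaster reasoned that its conjugation with the ketone and the aryl ring would be lost at the saddle point. The methoxy groups and the styryl arm should push electron density into the ring on C5 and damp the alkene further. From these points the forecaster inferred a figure for the barrier.

How should the two new bonds compare? The forecaster reasoned that the ketone would polarize the alkene, with C5 as the electrophilic end and C7 taking on enolate-like character. The furan carbon C3 should therefore attack C5 first, and the forecaster expected C5-C3 to be the more advanced bond at the saddle point. The forecaster expected C7-C8 to stand well behind it. From this picture the forecaster inferred a distance for each of the two bonds.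

Now to the calculation. Both energies and geometries stem from a neural network potential named OrbMol v2. The potential was trained to match ωB97M-V/def2-TZVPD. Energies and geometries both carry a correction from a small network taught on like steps at the potential's target DFT level. Energies are gas-phase electronic energy, counted from the partners' complex.

How high is the climb? The calculation shows an activation barrier of 27.7 kcal/mol. The blind guess of 27.0 kcal/mol for the barrier ended up 0.7 kcal/mol too low. And the balance of the whole step? Here you find a reaction energy of -1.4 kcal/mol from the first minimum to the last. The start is one located arrangement of the partners, in one conformer, which need not be the lowest.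

How long are the new bonds once made? You read a C5-C3 distance of 1.57 Å at the end of the path and a C7-C8 distance of 1.58 Å in the path's last minimum.

Now turn to the saddle point itself. GFN2-xTB yielded both the charges and the Wiberg bond orders. The alkene unit shows C5-C7 with a bond order of 1.33 at the transition state. The furan ring carries C3-C9 with a bond order of 1.25, C9-C6 with a bond order of 1.56 and C6-C8 with a bond order of 1.33. For the new bonds you have C5-C3 with a bond order of 0.49 and C7-C8 with a bond order of 0.27.

What distances go with these bond orders? The bond at C5 shows C5-C3 measuring 1.91 Å at the saddle. The guess of 2.08 Å for C5-C3 turned out 0.17 Å too long. And the bond at C8? The computed structure shows C7-C8 measuring 2.32 Å at the saddle point. The guess of 2.50 Å for C7-C8 ended up 0.18 Å too long. The carbonyl group on the alkene lies under the diene (endo), and the other approach is not told here.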